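Follow the reaction `Fc1ccc(/[CH:4]=[S+:8]/[O-:2])cc1.FC(F)(F)[C:5]#[CH:7]>>Fc1ccc([C@@H:4]2[S:8][O:2][CH:7]=[C:5]2C(F)(F)F)cc1` along its path, and state which bonds change, where the transition state lies and how high the barrier is.

At the reactant end stand the sulfine `Fc1ccc(/[CH:4]=[S+:8]/[O-:2])cc1` and the alkyne `FC(F)(F)[C:5]#[CH:7]`. In the sulfine, C4 carries one hydrogen and a benzene ring with fluorine para to C4, and it is drawn with a double bond to S8. S8 bears the formal positive charge and is joined to O2, which bears the formal negative charge. The chain of C4, S8 and O2 has three atoms, with a carbon at one end and an oxygen at the other. In the alkyne, C5 carries the trifluoromethyl group, C7 carries a hydrogen, and a triple bond joins the two.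

The product as drawn, `Fc1ccc([C@@H:4]2[S:8][O:2][CH:7]=[C:5]2C(F)(F)F)cc1`, holds a five-membered ring, with C4, S8, O2, C7 and C5 in that sequence around it, and it has no formal charges. C4 now carries its hydrogen, its benzene ring, S8 and C5. Two bonds must form: C4-C5 and O2-C7. C4-S8 drops to a single bond. C5-C7 is drawn as a triple bond on the left and as a double bond on the right. O2-S8 is drawn as a single bond on both sides.

As drawn, from left to right, this step is a 1,3-dipolar cycloaddition of a sulfine (a thiocarbonyl oxide) to an alkyne.

For the numbers along the path, the level is B3LYP-D3(BJ)/def2-SVP in the gas phase and the energies are given in electronic energy, unless something else is named; a barrier is counted from the complex of the two partners. Throughout, by bond order is meant the Wiberg bond order in the IAO basis, by charge the IAO charge. The atom pairs to watch are C4 with C5 and O2 with C7. 4% into the stretch of the path in which the bonds change, the electronic energy at B3LYP-D3(BJ)/def2-SVP in the gas phase stands at 6.6 kcal/mol above the complex of the two partners; C4-C5 is 2.69 Å long (bond order 0.06), O2-C7 is 2.42 Å long (0.09).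

Where does the transition state lie? The transition state lies at 38% of the stretch of the path in which the bonds change. How is that position to be judged? Judged by how far the bond changes have come, the transition state is early. How high is the barrier? The calculation gives a barrier of 13.4 kcal/mol in electronic energy above the complex of the two partners at B3LYP-D3(BJ)/def2-SVP in the gas phase. Beside it stands a barrier of 20.0 kcal/mol in electronic energy above the complex of the two partners at ωB97M-V/def2-TZVP//B3LYP-D3(BJ)/def2-SVP in the gas phase.

Where do C4 and C5, and O2 and C7, stand at the transition state? 38% into the stretch of the path in which the bonds change, the electronic energy at B3LYP-D3(BJ)/def2-SVP in the gas phase stands at 13.4 kcal/mol above the complex of the two partners; C4-C5 is 2.35 Å long (bond order 0.26), O2-C7 is 2.01 Å long (0.35). At 38% of that stretch the path is not yet at its end: the energy there lies 74.3 kcal/mol above the minimum at the product end of the path. The calculation finds a reaction energy of -60.9 kcal/mol in electronic energy between the minima at the two ends of the path at B3LYP-D3(BJ)/def2-SVP in the gas phase.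

Do the bonds change in one stage or in several? Along the path the bonds change in one stage. And the two new bonds: do they change together or one after the other? At the transition state, O2-C7 and C4-C5 are about equally far along. A basis as small as def2-SVP describes oxidised sulfur poorly. This step's reaction energy is better taken from ωB97M-V/def2-TZVP, which on the same geometries gives -53.7 kcal/mol.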